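`C[Si](C)(C)[C@H:6]1[C:3](=O)[CH:8]=[C:2]1F>>C[Si](C)(C)/[CH:6]=[C:2](/F)[CH:8]=[C:3]=O`

`COC[C:2]1=[CH:8][C:3](=O)[C@H:6]1[Si](C)(C)C>>COC/[C:2]([CH:8]=[C:3]=O)=[CH:6]/[Si](C)(C)C`

As drawn, from left to right, either reaction is an electrocyclic ring opening of a cyclobutenone to a vinylketene.

The fluoro member and the methoxymethyl member share one framework: a four-membered carbocycle with a ketone carbonyl, one ring double bond and a trimethylsilyl group on the saturated ring carbon. In the labels of the drawing, the ring runs C2, C8, C3, C6. C3 carries the carbonyl oxygen, C8 carries one hydrogen, and C6 is a stereocentre carrying one hydrogen and the trimethylsilyl group. C2 is double-bonded to C8 and single-bonded to C6. The one bond that breaks is C3-C6, between the carbonyl carbon and the silyl-bearing carbon. In the same step, C2-C6 rises to a double bond, C8-C2 drops to a single bond and C3-C8 rises to a double bond. The two members differ in the group on C2: a fluorine atom in the fluoro member, and a methoxymethyl group, attached through its methylene carbon, in the methoxymethyl member. This group sits directly on a ring atom that takes part in the bond changes, next to C6, one end of the breaking bond. Each product is an open chain: C3 is the ketene carbon, double-bonded to oxygen and to C8, and C6 is an alkene carbon bearing the trimethylsilyl group.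

At 1.0 kcal/mol or less a gap counts as too close to call; the energies in both media rest on the geometries optimised in the gas phase; every barrier below is an electronic energy at B3LYP-D3(BJ)/def2-SVP; a barrier means, for both members, the height above the reactant at its lowest located minimum. The fluoro member comes to a barrier of 18.2 kcal/mol in the gas phase, the methoxymethyl member to one of 21.7 kcal/mol, a gap of 3.5 kcal/mol with the fluoro member as the lower. The fluoro member's barrier stands at 19.2 kcal/mol and the methoxymethyl member's at 22.2 kcal/mol in a conductor-like polarizable continuum model of toluene, a gap of 3.0 kcal/mol with the fluoro member as the lower. Set against the gas phase, the conductor-like model of toluene moves the fluoro member's barrier by +1.0 kcal/mol and the methoxymethyl member's by +0.5 kcal/mol: the gap (the methoxymethyl member's barrier less the fluoro member's) goes from +3.5 kcal/mol to +3.0 kcal/mol and so moves by 0.5 kcal/mol. Over 350 counted pairs, made of 307 reactions of this class, the same change of medium moves a barrier by 0.8 kcal/mol in the median and a pair's gap by 0.2 kcal/mol, sizes without sign; eight of ten gaps move by 0.4 kcal/mol or less; 237 of the pairs have a gap that is called in the gas phase: in the conductor-like model of toluene the order is kept in 224 of these, turned round in none and too close to call in 13; this pair is among those counted. With a further pair of the class in view, carry the gap over from the gas phase to the conductor-like model of toluene unchanged and allow 0.4 kcal/mol, which covers eight cases of ten; against a gap's 0.2 kcal/mol, a barrier's own median move is 0.8 kcal/mol: twice as much or more; how true the continuum model is lies outside these numbers. With 0.5 kcal/mol, the move of this pair's gap lies beyond the 0.4 kcal/mol that eight of ten keep; and the order stands: the lower barrier is the fluoro member's in the gas phase and in the conductor-like model of toluene.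

How often such an estimate holds was counted on some computed cases of the class; for further cases it may hold less often.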